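`CO[C:1]1=[C:5](O[Si](C)(C)C)[CH2:2][O:4][C:9](=O)[CH2:6]1`

The bonds that have to be made and broken lie among the labelled atoms C1, C2, C5, C6, C9 and O4 of `CO[C:1]1=[C:5](O[Si](C)(C)C)[CH2:2][O:4][C:9](=O)[CH2:6]1>>CO[C:1]([C:5](O[Si](C)(C)C)=[CH2:2])=[CH2:6].O=[C:9]=[O:4]`. As drawn, from left to right, this step is a retro-hetero-Diels-Alder loss of carbon dioxide from a 3,6-dihydro-2-pyranone to a diene. The reactant is a single six-membered ring, and its ring atoms run in the order C1, C5, C2, O4, C9, C6 and back to C1. C1 and C5 are the two carbons of the ring's one carbon-carbon double bond. C1 bears a methoxy group and C5 bears a trimethylsilyloxy group, each attached through its oxygen, and neither of these two carbons carries hydrogen. C2 and C6 are the two ring methylene groups: C2 stands between C5 and the ring oxygen O4, and C6 stands between C1 and C9. C9 is a carbonyl carbon, doubly bonded to an oxygen outside the ring and singly bonded to O4; the ring is a cyclic ester. Two ring bonds break, C6-C9 and C2-O4, and no bond closes between atoms that start apart. The ring is thereby divided into two fragments. In the fragment with C9, O4-C9 rises to a double bond, and C9 bears two doubly bonded oxygens as carbon dioxide. In the four-carbon fragment, C6-C1 and C5-C2 each rise to a double bond, while C1-C5 drops to a single bond. C6 and C2 are now terminal methylene groups, and the methoxy group on C1 and the trimethylsilyloxy group on C5 stand on the two inner carbons of the open-chain diene. Counted from the reactant at its lowest located minimum; in this class one molecule passes through the saddle point; all at B3LYP-D3(BJ)/def2-SVP in the gas phase, the geometries and harmonic frequencies too. Zero-point energy is what a molecule's vibrations keep at absolute zero; a barrier takes in its change from starting point to saddle point. A correction of -1.5 kcal/mol leads from 30.3 kcal/mol in electronic energy to 28.8 kcal/mol with zero-point energy. 491 reactions of the class are counted: their median correction is -2.5 kcal/mol, and four of five run from -2.8 kcal/mol to -2.1 kcal/mol. Among these reactions a correction of -2.5 kcal/mol brought the electronic barrier to the one with zero-point energy, within a margin of 0.4 kcal/mol, in at least four cases in five. Here: 30.3 kcal/mol less 2.5 kcal/mol leaves 27.8 kcal/mol, against 28.8 kcal/mol computed: 1.0 kcal/mol apart, outside the margin.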